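`O=[c:3]1[o:5][n:4][c:7](-[c:8]2cc(F)cc(F)c2)[o:1]1`

Study notes, dioxazolone ring. C7 carries the aryl group through C8, and that aryl ring has two fluorines, both meta to C8. C7 is also bonded to O1 and N4, N4 is bonded to O5, and C3 sits between O1 and O5 with its exocyclic carbonyl oxygen. The ring is five-membered and holds two carbons, two oxygens and one nitrogen.

As drawn: `O=[c:3]1[o:5][n:4][c:7](-[c:8]2cc(F)cc(F)c2)[o:1]1>>O=[C:3]=[O:5].Fc1cc(F)c[c:8]([N:4]=[C:7]=[O:1])c1`. The step drawn here, read from left to right, is a loss of carbon dioxide from a dioxazolone to an isocyanate (the Lossen type).

C8-N4 forms. C8-C7, N4-O5 and C3-O1 break. So the aryl group has to move from C7 to N4, C3 leaves with O5 and its carbonyl oxygen as carbon dioxide, and N4, C7 and O1 stay joined as the isocyanate.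

What would one expect from the structures alone? The forecaster reasoned that a single bond between two electronegative atoms would be the weakest link in the ring, so N4-O5 should change before anything else. The forecaster expected C8-N4 to form only past the saddle point, once the ring had opened enough to put N4 over C8. The forecaster pictured a path in two stages, with one transition state for the ring opening and a second, downhill phase in which the aryl group would slide from C7 to N4. The forecaster argued that the ring opening would break a real bond without simultaneous compensation, and that this would fix the height of the barrier. The forecaster judged that the strongly exothermic overall reaction would put the transition state early, close to the reactant with a stretched N4-O5.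

Now the calculation. Conventions for these notes: the level is B3LYP-D3(BJ)/def2-SVP in the gas phase and the energies are given in electronic energy, unless something else is named; a barrier is counted from the minimum at the reactant end of the path. By bond order is meant the Wiberg bond order in the IAO basis, by charge the IAO charge.

N4-O5 and C3-O1 are the bonds to watch here: at 24% of the stretch of the path in which the bonds change the electronic energy at B3LYP-D3(BJ)/def2-SVP in the gas phase is 36.8 kcal/mol above the minimum at the reactant end of the path, with C8-N4 at 2.29 Å (bond order 0.04), C8-C7 at 1.51 Å (0.93), N4-O5 at 1.69 Å (0.67), C3-O1 at 1.97 Å (0.37). The forecaster's guess that N4-O5 would change before anything else does not hold: at this point C3-O1 is already further broken.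

Where does the transition state lie? The transition state comes at 38% of the stretch of the path in which the bonds change. The blind forecast that the transition state would be early does not hold: judged by how far the bond changes have come at the transition state, 46% on average (under 40% early, over 60% late), the transition state is central; the per cent of the stretch says where it lies on the way, which is another measure.

On the height of the saddle point, the calculation gives a barrier of 45.1 kcal/mol in electronic energy above the minimum at the reactant end of the path at ωB97M-V/def2-TZVP//B3LYP-D3(BJ)/def2-SVP in the gas phase. Beside it stands a barrier of 42.7 kcal/mol in electronic energy above the minimum at the reactant end of the path at B3LYP-D3(BJ)/def2-SVP in the gas phase. The blind forecast of 31.0 kcal/mol for the barrier in electronic energy above the minimum at the reactant end of the path at B3LYP-D3(BJ)/def2-SVP in the gas phase was 11.7 kcal/mol too low.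

Do the bonds change together or one after the other? The blind forecast that N4-O5 would change before C8-N4 along the path holds: along the path N4-O5 changes before C8-N4. For the aryl group's two bonds, along the path C8-C7 and C8-N4 change together. As for the shape of the path, the blind forecast that the path would run in two stages does not hold: the path runs in one stage.

Over to C8-N4 and C8-C7, where at 75% of the stretch of the path in which the bonds change the electronic energy at B3LYP-D3(BJ)/def2-SVP in the gas phase is 10.8 kcal/mol above the minimum at the reactant end of the path, with C8-N4 at 1.64 Å (bond order 0.73), C8-C7 at 1.77 Å (0.31), N4-O5 at 2.50 Å (0.01), C3-O1 at 2.53 Å (0.02).

At 75% of that stretch the path is not yet at its end: the energy there lies 57.7 kcal/mol above the minimum at the product end of the path. The whole step comes to a reaction energy of -46.9 kcal/mol in electronic energy between the minima at the two ends of the path at B3LYP-D3(BJ)/def2-SVP in the gas phase.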